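Which bonds have to be made and broken in `FC(F)C/[C:3](=[O+:9]/[O-:1])[CH2:8]C(F)F>>FC(F)C/[C:3]([O:9][OH:1])=[CH:8]/C(F)F`? H8-O1 forms and H8-C8 breaks: H8 passes from carbon C8 to oxygen O1.

The step drawn here, read from left to right, is a 1,4-shift of a hydrogen from the syn alkyl group of a carbonyl oxide to its end oxygen.

What is the reactant? `[O-:1][O+:9]=[C:3](CC(F)F)[CH2:8]C(F)F` is a carbonyl oxide built on the chain C3, O9, O1. C3 is double-bonded to O9, which bears the formal positive charge, and O9 is single-bonded to O1, which bears the formal negative charge. C3 carries two identical difluoroethyl groups, each joined to it through a methylene carbon.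

What sits at the carbon that gives up the hydrogen? C8 is the methylene carbon of one of these groups, and it bears H8, a second hydrogen and a difluoromethyl group. The two fluorine atoms of that group stand on the carbon next to C8, and none stands on a reacting atom.

What is new in the product? `[OH:1][O:9]/[C:3](=[CH:8]\C(F)F)CC(F)F` is a neutral hydroperoxide: O1 now bears the former H8, C3-O9 drops to a single bond, C8-C3 rises to a double bond, and neither oxygen carries a formal charge.

Both barriers are electronic energies in the gas phase, counted from the reactant at its lowest located minimum, on geometries from B3LYP-D3(BJ)/def2-SVP. 18.3 kcal/mol at M06-2X/def2-TZVP, 17.1 kcal/mol at ωB97M-V/def2-TZVP: this step's barrier moves by -1.2 kcal/mol between the two. That move has a median of -1.0 kcal/mol in its class (52 steps computed alike) and runs from -1.2 kcal/mol to -0.7 kcal/mol in eight of ten: this step lies at the lower edge of that span. Take the barrier at M06-2X/def2-TZVP of a next step computed alike and add the median of its class; the barrier at ωB97M-V/def2-TZVP should lie within 0.3 kcal/mol of that: it held in eight of ten or more of these steps. This step's own barriers, 18.3 kcal/mol at M06-2X/def2-TZVP and 17.1 kcal/mol at ωB97M-V/def2-TZVP, differ by 1.2 kcal/mol; with the median added the sum reads 17.3 kcal/mol and misses by 0.2 kcal/mol: within the allowance. This step is itself among the 52 steps counted.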